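`CC(=O)[CH:3]=[N+:1]=[N-:6].COC(=O)C[C:7]#[CH:8]`

How do I follow this reaction from the two starting molecules to the new ring, and how high is its barrier?

Start with the ring of atoms in which the bonds change: it has five atoms, C3, N1, N6, C7 and C8. Here is the reaction as drawn: `CC(=O)[CH:3]=[N+:1]=[N-:6].COC(=O)C[C:7]#[CH:8]>>COC(=O)C[C:7]1=[CH:8][C@@H:3](C(C)=O)[N:1]=[N:6]1`. The step drawn here, read from left to right, is a 1,3-dipolar cycloaddition of a diazo compound to an alkyne.

Take the two molecules in turn. In `CC(=O)[CH:3]=[N+:1]=[N-:6]`, C3 carries one hydrogen and a carbonyl group, and a double bond joins it to N1. N1 bears a formal positive charge, and the chain ends at N6, which bears a formal negative charge. In `COC(=O)C[C:7]#[CH:8]`, a triple bond joins C7 and C8. C8 carries one hydrogen, and C7 carries a methylene group that leads on to the ester group.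

Now look at how the ring closes. C3 bonds to C8 and N6 bonds to C7, so two bonds form: C3-C8 and N6-C7. In the product, `COC(=O)C[C:7]1=[CH:8][C@@H:3](C(C)=O)[N:1]=[N:6]1`, C3-N1 drops to a single bond, and a double bond joins C7 and C8. C3 is now bonded to N1, C8, its hydrogen and the carbonyl group. The carbonyl group on C3 and the ester group stand outside the new ring, and C8 keeps its hydrogen.

The transition state is s-trans: the non-reacting carbonyl group on C3 has its oxygen on the side of its bond to C3 away from the double bond C3-N1.

Two conventions come next. Energies are given in electronic energy at B3LYP-D3(BJ)/def2-SVP in the gas phase and a barrier is counted from the complex of the two partners, unless something else is named. The bond orders are of Wiberg's kind, in the IAO basis.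

Where does the transition state lie? The transition state comes at 33% of the stretch of the path in which the bonds change. And how far have the bond changes come there? Judged by how far the bond changes have come at the transition state, 29% on average (under 40% early, over 60% late), the transition state is early; the per cent of the stretch says where it lies on the way, which is another measure. How high does the transition state stand? The calculation gives a 20.4 kcal/mol barrier at B3LYP-D3(BJ)/def2-SVP in the gas phase, in electronic energy, above the complex of the two partners, and next to it stands a 22.3 kcal/mol barrier at ωB97M-V/def2-TZVP//B3LYP-D3(BJ)/def2-SVP in the gas phase, in electronic energy, above the complex of the two partners.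

Along the path the bonds change in one stage. Watch C3 and C8, and N6 and C7, as you move along the path. The point at 52% of the stretch of the path in which the bonds change has an electronic energy at B3LYP-D3(BJ)/def2-SVP in the gas phase of 13.6 kcal/mol above the complex of the two partners, with 1.96 Å for C3-C8 (bond order 0.62), 2.08 Å for N6-C7 (0.52).

Stay with C3-C8 and N6-C7. The point at 98% of that stretch has an energy of -34.1 kcal/mol, with 1.53 Å for C3-C8 (bond order 0.99), 1.55 Å for N6-C7 (0.99).

The point at 98% of that stretch is not the path's end: its energy stands 6.6 kcal/mol above the minimum at the product end of the path. The step has a -40.7 kcal/mol reaction energy at B3LYP-D3(BJ)/def2-SVP in the gas phase, in electronic energy, between the minima at the two ends of the path.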